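`C/[C:1](O)=[C:9](/N)[C:3](N)=[O:7]`

Four atoms, C1, C9, C3 and O7, make up the ring in which the bonds change at the saddle point of this step. The reactant `C/[C:1](O)=[C:9](/N)[C:3](N)=[O:7]` is an open chain. C1 carries a methyl and a hydroxyl group and is doubly bonded to C9. C9 bears an amino group and is singly bonded to C3, the carbon of a primary amide whose oxygen is O7. In the product `C[C:1]1(O)[O:7][C:3](N)=[C:9]1N` the oxygen is attached to C1, so a four-membered ring has closed. As drawn, C1-O7 forms, C9-C1 drops to a single bond, C3-C9 rises to a double bond, and C3-O7 drops to a single bond. No atom leaves the molecule and no hydrogen moves.

The saddle point and the minima on both sides of it were optimised at B3LYP-D3(BJ)/def2-SVP in the gas phase, and the other levels enter as single points on those structures. Two questions are open for this case. How high is the climb to the saddle point? By how much does that number move when the level is changed while the structures are kept?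

A convention is needed before any energy is quoted: unless something else is named, an energy here is an electronic energy at B3LYP-D3(BJ)/def2-SVP in the gas phase, and a barrier is counted from the minimum at the reactant end of the path.

The shifts come before the absolute values. The same functional is taken next in its form that lacks the dispersion correction, with the basis set kept, and the calculation gives a clear statement: set against B3LYP-D3(BJ)/def2-SVP, B3LYP/def2-SVP//B3LYP-D3(BJ)/def2-SVP moves the barrier, counted from the minimum at the reactant end of the path, by 0.4 kcal/mol, which counts as about the same, both in electronic energy in the gas phase. The remaining level differs from the geometry's own in both functional and basis set, and here, set against B3LYP-D3(BJ)/def2-SVP, ωB97M-V/def2-TZVP//B3LYP-D3(BJ)/def2-SVP lowers the barrier, counted from the minimum at the reactant end of the path, by 2.0 kcal/mol, both in electronic energy in the gas phase.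

As for the barriers themselves, the calculation shows that, keeping the structures of the saddle point and of the minima on both sides as B3LYP-D3(BJ)/def2-SVP gave them, the barrier in electronic energy above the minimum at the reactant end of the path in the gas phase is 48.4 kcal/mol at B3LYP-D3(BJ)/def2-SVP, 48.0 kcal/mol at B3LYP/def2-SVP and 46.3 kcal/mol at ωB97M-V/def2-TZVP.

The energy separating the two minima is a separate matter. For it the calculation gives a reaction energy of 40.0 kcal/mol in electronic energy between the minima at the two ends of the path at B3LYP-D3(BJ)/def2-SVP in the gas phase. The second level yields a reaction energy of 39.0 kcal/mol in electronic energy between the minima at the two ends of the path at B3LYP/def2-SVP//B3LYP-D3(BJ)/def2-SVP in the gas phase. The third level yields a reaction energy of 34.3 kcal/mol in electronic energy between the minima at the two ends of the path at ωB97M-V/def2-TZVP//B3LYP-D3(BJ)/def2-SVP in the gas phase.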